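How high is the barrier for the hydrogen shift `O[C@H]1CO[CH:8]=[N:3]C1>>O[C@H]1C[O+]=[C-:8][NH:3]C1`, and how far does that number differ from level to level on the same structures?

N3-H8 has to form and C8-H8 has to break, while C8-N3 drops to a single bond. The hydrogen H8 passes from C8 to its ring neighbour N3. The ring has six atoms as drawn in both structures, and the hydroxyl group and both methylene groups take no part in the change. The product is drawn with a double bond between the ring oxygen and C8, a formal positive charge on that oxygen and a formal negative charge on C8.

At the saddle point, the reacting atoms C8, N3 and H8 form a ring of three atoms. This saddle point and the minima on both sides were optimised at B3LYP-D3(BJ)/def2-SVP, and every other level is a single point on those geometries. Two questions are open. What barrier does each level give, and what does each give for the reaction energy? The level is B3LYP-D3(BJ)/def2-SVP in the gas phase and the energies are given in electronic energy, unless something else is named; a barrier is counted from the minimum at the reactant end of the path.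

The geometry's own level comes with a barrier in electronic energy above the minimum at the reactant end of the path at B3LYP-D3(BJ)/def2-SVP in the gas phase that comes to 75.0 kcal/mol. With the dispersion term removed, the same structures carry a barrier in electronic energy above the minimum at the reactant end of the path at B3LYP/def2-SVP//B3LYP-D3(BJ)/def2-SVP in the gas phase that comes to 75.0 kcal/mol. Another functional and another basis set then yield a barrier in electronic energy above the minimum at the reactant end of the path at ωB97M-V/def2-TZVP//B3LYP-D3(BJ)/def2-SVP in the gas phase that comes to 73.7 kcal/mol.

Now the energy of the drawn product against the drawn reactant. The geometry's own level has a reaction energy of 28.7 kcal/mol in electronic energy between the minima at the two ends of the path at B3LYP-D3(BJ)/def2-SVP in the gas phase. With the dispersion term removed, the structures carry a reaction energy of 28.7 kcal/mol in electronic energy between the minima at the two ends of the path at B3LYP/def2-SVP//B3LYP-D3(BJ)/def2-SVP in the gas phase. Another functional and another basis set then yield a reaction energy of 27.0 kcal/mol in electronic energy between the minima at the two ends of the path at ωB97M-V/def2-TZVP//B3LYP-D3(BJ)/def2-SVP in the gas phase.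

How far do the barriers stand from that of the geometry's own level? Take the dispersion term: at B3LYP-D3(BJ)/def2-SVP, in electronic energy, the D3(BJ) dispersion term moves the barrier, counted from the minimum at the reactant end of the path, by 0.1 kcal/mol, which counts as about the same. For the change of functional and basis set, going from B3LYP-D3(BJ)/def2-SVP to ωB97M-V/def2-TZVP//B3LYP-D3(BJ)/def2-SVP, in electronic energy in the gas phase, lowers the barrier, counted from the minimum at the reactant end of the path, by 1.3 kcal/mol.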